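Which bonds have to be made and broken between the labelled atoms in the step `C=C(/[CH:8]=[CH:3]\O)[N:1](C)N>>C=C1[CH-:8][C@@H:3](O)[N@+:1]1(C)N`, and what barrier does the step have in two kinds of calculation? A class here gathers steps in which the same bonds change; in this step a carbon-nitrogen bond forms and a carbon-carbon double bond becomes a single bond; its fellow members are steps that start from one molecule, from a public data set, recomputed here. Of a structure only the changing bonds, and which of them have an atom in common, decide on membership; 10 non-hydrogen atoms is the largest member's size.

N1-C3 has to be made and C3-C8 drops to a single bond; no bond of the drawing is broken outright. The reactant is one open-chain molecule that holds both reacting ends. N1 is a neutral nitrogen that carries a methyl group, an amino group and an unlabelled carbon. That unlabelled carbon bears a methylene end through a double bond and is also bonded to C8. C8 carries one hydrogen and is joined by its double bond to C3. C3 carries one hydrogen and a hydroxyl group, and the hydroxyl group and the unlabelled carbon are drawn cis across C3-C8. In the product, the new bond N1-C3 closes a four-membered ring of N1, C3, C8 and the unlabelled carbon. N1 now has four bonds to non-hydrogen atoms and a formal positive charge. C3 is now a stereocentre that bears N1 beside its hydroxyl group and hydrogen. C8 bears a formal negative charge.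

Electronic energies in the gas phase, barriers from the minimum at the reactant end of the path; both levels on geometries from B3LYP-D3(BJ)/def2-SVP. -0.2 kcal/mol: by so much this step's barrier moves from B3LYP/def2-SVP, 60.8 kcal/mol, to B3LYP-D3(BJ)/def2-SVP, 60.6 kcal/mol. The 96 steps of its class computed alike show -0.4 kcal/mol in the median for that change, eight of ten between -1.3 kcal/mol and +0.4 kcal/mol: this step lies inside that span. The class's median move is small, -0.4 kcal/mol, so it is the allowance that counts; what carries over to a next step computed alike is the barrier at B3LYP/def2-SVP plus the class's median, with an allowance of 0.9 kcal/mol, as an estimate of the barrier at B3LYP-D3(BJ)/def2-SVP: it held in eight of ten or more of these steps. Taken as it is, this step's barrier at B3LYP/def2-SVP misses the one at B3LYP-D3(BJ)/def2-SVP by 0.2 kcal/mol; with the median added the sum reads 60.4 kcal/mol and misses by 0.2 kcal/mol: within the allowance. This step is itself among the 96 steps counted.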